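Let us put the step on the board: `C[C:1]1=[CH:2]C[CH:6]=[CH:7]1.FC(F)[CH:4]=[O:5]>>C[C:1]1=[CH:7][C@@H:6]2C[C@H:2]1[O:5][C@@H:4]2C(F)F`. We look at the groups before anything else. A methyl group sits on C1, right next to C2. In the five-membered ring of the hydrocarbon, a methylene carbon links C2 and C6, and C7 joins C6 to C1. On the other molecule, C4 carries a difluoromethyl group and a hydrogen, and it is double-bonded to O5.

Two bonds form, C6-C4 and C2-O5, and these make C4 and O5 a bridge between C6 and C2. C4-O5 drops to a single bond. C1-C2 and C6-C7 each drop to a single bond, and C7-C1 rises to a double bond. The step drawn here, read from left to right, is a hetero-Diels-Alder reaction of a diene with a heterodienophile.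

What would we want to know from the structures alone? The forecaster reasoned that a carbonyl partner with its strong pi bond should make the addition harder than the all-carbon analogue. It thought that the difluoromethyl group would help by lowering the acceptor orbital of the aldehyde. It reasoned that the ring would lock the diene in its reactive form, so that no conformational price should be paid. The forecaster reasoned that trading two pi bonds for one carbon-oxygen and one carbon-carbon sigma bond in a bicyclic frame would leave the step downhill by less than its all-carbon analogue.

Before we write any number, we fix our convention: energies are given in electronic energy at ωB97M-V/def2-TZVP//B3LYP-D3(BJ)/def2-SVP in the gas phase and a barrier is counted from the separated molecules, unless something else is named. For the height of the saddle point, the calculation gives a 13.0 kcal/mol barrier in electronic energy above the separated molecules at ωB97M-V/def2-TZVP//B3LYP-D3(BJ)/def2-SVP in the gas phase. The blind forecast of 20.0 kcal/mol for the barrier in electronic energy above the separated molecules at ωB97M-V/def2-TZVP//B3LYP-D3(BJ)/def2-SVP in the gas phase lies 7.0 kcal/mol over the calculated value.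

Now we take the kinds of energy one at a time, starting from that bare electronic number. Our next stop is a 15.1 kcal/mol barrier in electronic energy with zero-point energy above the separated molecules at ωB97M-V/def2-TZVP//B3LYP-D3(BJ)/def2-SVP in the gas phase. For enthalpy, we write down a 14.3 kcal/mol barrier in enthalpy above the separated molecules at ωB97M-V/def2-TZVP//B3LYP-D3(BJ)/def2-SVP in the gas phase. Free energy brings us to a 28.4 kcal/mol barrier in free energy (harmonic, 1 atm) above the separated molecules at ωB97M-V/def2-TZVP//B3LYP-D3(BJ)/def2-SVP in the gas phase. Treating the low modes separately, we have a 28.8 kcal/mol barrier in free energy (low modes after Grimme, 1 atm) above the separated molecules at ωB97M-V/def2-TZVP//B3LYP-D3(BJ)/def2-SVP in the gas phase.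

The standard state of a free energy is the reference concentration at which each dissolved species is counted, given as a fixed molarity or as a fixed pressure. Moving to the molar standard state, we arrive at a 26.5 kcal/mol barrier in free energy (harmonic, 1 M) above the separated molecules at ωB97M-V/def2-TZVP//B3LYP-D3(BJ)/def2-SVP in the gas phase. With the low modes treated separately once more, the board shows a 26.9 kcal/mol barrier in free energy (low modes after Grimme, 1 M) above the separated molecules at ωB97M-V/def2-TZVP//B3LYP-D3(BJ)/def2-SVP in the gas phase. Seen as a shift, the barrier, counted from the separated molecules, rises by 13.5 kcal/mol when free energy (harmonic, 1 M) takes the place of electronic energy at B3LYP-D3(BJ)/def2-SVP in the gas phase.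

Next we keep the geometries as they are and change the method. The barrier in electronic energy above the separated molecules in the gas phase, always with the saddle point and the minima on both sides as optimised at B3LYP-D3(BJ)/def2-SVP, comes to 8.7 kcal/mol at B3LYP-D3(BJ)/def2-SVP, 7.6 kcal/mol at B3LYP-D3(BJ)/6-31G(d), 11.4 kcal/mol at ωB97X-D/def2-SVP, 15.1 kcal/mol at ωB97X-D/def2-TZVP and 13.0 kcal/mol at ωB97M-V/def2-TZVP. Taking the shifts in turn, with B3LYP-D3(BJ)/def2-SVP as the reference, B3LYP-D3(BJ)/6-31G(d)//B3LYP-D3(BJ)/def2-SVP gives a barrier, counted from the separated molecules, that is 1.1 kcal/mol lower, in electronic energy in the gas phase. One line down, with B3LYP-D3(BJ)/def2-SVP as the reference, ωB97X-D/def2-SVP//B3LYP-D3(BJ)/def2-SVP gives a barrier, counted from the separated molecules, that is 2.7 kcal/mol higher, in electronic energy in the gas phase. Another line down, with B3LYP-D3(BJ)/def2-SVP as the reference, ωB97X-D/def2-TZVP//B3LYP-D3(BJ)/def2-SVP gives a barrier, counted from the separated molecules, that is 6.4 kcal/mol higher, in electronic energy in the gas phase.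

That leaves the place where the step leads. The path closes with a reaction energy of -14.3 kcal/mol in electronic energy between the minima at the two ends of the path at ωB97M-V/def2-TZVP//B3LYP-D3(BJ)/def2-SVP in the gas phase. The same path also shows a reaction energy of -10.2 kcal/mol in electronic energy between the minima at the two ends of the path at B3LYP-D3(BJ)/def2-SVP in the gas phase. The separate molecules show a reaction energy of -19.8 kcal/mol in electronic energy between the separate, relaxed molecules of the two sides at ωB97M-V/def2-TZVP//B3LYP-D3(BJ)/def2-SVP in the gas phase. As for the overall energy change, the blind forecast of -13.0 kcal/mol for the reaction energy in electronic energy between the separate, relaxed molecules of the two sides at ωB97M-V/def2-TZVP//B3LYP-D3(BJ)/def2-SVP in the gas phase lies 6.8 kcal/mol over the calculated value.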